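The ring of atoms in which the bonds change belongs to this reaction: `C#[C:3][N:2](C)[C:5](=O)[O:7]C>>C#[C:3][O:7]C.C[N:2]=[C:5]=O`. Sorted by what happens to the bonds, this step stands with steps that start from one molecule, from two public data sets, recomputed at one level, in which likewise a carbon-oxygen bond forms, a carbon-nitrogen bond breaks, a carbon-oxygen bond breaks and a carbon-nitrogen single bond becomes a double bond. Membership goes by the changing bonds and by which of them share an atom, not by what else the molecule bears; the largest member has 10 non-hydrogen atoms.

At the saddle point that ring holds four reacting atoms: C3, N2, C5 and O7. Each of the four takes part in two of the bonds that change. The reactant, `C#[C:3][N:2](C)[C:5](=O)[O:7]C`, is a methyl carbamate in which N2 bears three carbon substituents: a methyl group, the ethynyl group through C3, and the carbonyl carbon C5. C3 is the inner carbon of the alkyne, joined by a triple bond to a terminal carbon that carries one hydrogen. C5 bears a doubly bonded oxygen beside its single bonds to N2 and O7, and O7 bears a methyl group. In the reactant O7 and C3 stand three bonds apart, along the chain O7, C5, N2, C3. N2-C3 breaks, C5-O7 breaks, O7-C3 forms, and N2-C5 rises to a double bond. One molecule gives two. The new bond O7-C3 makes methoxyacetylene, `C#[C:3][O:7]C`, an ethynyl ether in which C3 now bears the methoxy oxygen in place of nitrogen. The new double bond N2-C5 makes methyl isocyanate, `C[N:2]=[C:5]=O`, in which C5 now bears two double bonds, one to N2 and one to the carbonyl oxygen.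

One level throughout, B3LYP-D3(BJ)/def2-SVP, geometries and harmonic frequencies included; 298.15 K, an ideal gas at 1 atm; in this class one molecule passes through the saddle point; each barrier is taken from the minimum at the reactant end of the path. To the electronic barrier are added the changes in zero-point energy and thermal enthalpy and the entropy term, which is minus the temperature times the change in entropy. A correction of -1.4 kcal/mol leads from this step's barrier of 70.8 kcal/mol in electronic energy to 69.4 kcal/mol in free energy. Among 134 steps of this class the correction runs from -4.4 kcal/mol to -1.5 kcal/mol in four cases of five, with -2.9 kcal/mol as its median; the step told here lies over that range. To estimate a further step of this class, take 2.9 kcal/mol off its electronic barrier and expect to be within 1.5 kcal/mol, as for at least four in five counted steps. On this step the rule predicts 67.9 kcal/mol, the calculation finds 69.4 kcal/mol, 1.5 kcal/mol away, inside the margin; the margin is the greater distance from the median to an end of the range, so a step past the end nearer the median may still fall inside it.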